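In `COC(=O)C[N+:7]([CH-:1][CH:2]=[CH2:4])=[CH2:5]>>COC(=O)C[N:7]1[CH:1]=[CH:2][CH2:4][CH2:5]1`, C5-C4 forms, N7-C5 drops to a single bond, C2-C4 drops to a single bond and C1-C2 rises to a double bond. No bond breaks outright in this step. The starting molecule is an azomethine ylide, neutral overall, with a formal plus charge on N7 and a formal minus charge on C1. N7 holds three carbons. C5 is a methylene end, with two hydrogens besides its link to nitrogen. C1 has one hydrogen and a vinyl group, made up of C2, with its one hydrogen, and the terminal methylene C4. The third carbon on N7 is a methylene that leads on to a methyl ester, and the ester group stands one carbon away from nitrogen. Read along the chain, the reacting atoms run C5, N7, C1, C2, C4, with a methylene at each tip. The product is a five-membered ring containing one nitrogen. In it C4 and C5 are neighbours, each with two hydrogens, and N7 and C1 carry no formal charge.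

35 reactions that we have computed ourselves make up a card (the numbers of one class's reactions, counted together) of this reaction's class: each is, as drawn, a 1,5-electrocyclisation of a C-vinyl azomethine ylide; all of them start from an azomethine ylide with a CH2 end, a vinyl group as the only group on its other carbon and a carbon group other than methyl on nitrogen. The setting: electronic energy, ωB97M-V/def2-TZVP//B3LYP-D3(BJ)/def2-SVP, the gas phase; a barrier is measured from the minimum at the reactant end of the path. From 7.6 kcal/mol to 9.4 kcal/mol run the middle eight tenths of the card's barriers; the median of all is 8.1 kcal/mol. How far the median of the others carries as an estimate, the members show: left out in turn and given it, they are missed by 0.8 kcal/mol on the mean; for 89% of them it lies within two kcal/mol. Left out in its turn, this reaction is given 8.1 kcal/mol. Calculated, this reaction's barrier is 9.5 kcal/mol. Among the card's barriers this one lies at the upper edge of the span that holds eight of ten, within 0.1 kcal/mol of that end. At 1.4 kcal/mol too low, the estimate's miss is larger than the card's mean error of 0.8 kcal/mol. At the saddle point, for C5-C4 eight of ten of the card's reactions have 2.46 Å to 2.52 Å, the card estimates 2.49 Å, and the calculation gives 2.47 Å.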